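The rings of molecule A, `c1(ccc(cc1)C(=O)c1c(cccc1)Br)[O:3][CH2:1][C:8](=[O:2])[NH:4][c:6]1[cH:5]ncnc1`, are a pyrimidine and a pair of benzene rings. A ketone carbonyl joins the benzene rings; the first bears bromine beside the point of attachment, and the second carries the ether oxygen O3 at its para position. From O3 a chain runs through the methylene carbon C1 to the amide carbon C8, which holds O2 and is bonded to N4, and N4 carries H4 and the pyrimidine ring through C6. The rings of molecule B, `N1(C(=O)[C@H](C)N(c2c[c:9](ccc12)[C:13](=[O:12])[NH:14][c:10]1c(C)n(nc1C)C)C1CC1)C`, are a pyrazole and a benzene fused to a lactam. In the pyrazole, methyl groups sit on a ring nitrogen and on both ring carbons beside C10. C10 is bonded to N14, which carries H14 and meets the amide carbon C13 holding O12. C13 is bonded to C9 of the benzene ring, and the fused lactam contains a nitrogen bearing a cyclopropyl group, a stereogenic carbon bearing a methyl group, a carbonyl, and a nitrogen bearing a methyl group.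

The step, each time, is a turn around the bond from carbon to nitrogen in an N-aryl amide. At both axes the carbonyl carbon holds an oxygen, and the nitrogen holds a hydrogen and an aromatic ring carbon. The source of structures and energies is OrbMol v2, a neural network potential. The axes differ in their neighbours: C8 carries the open-chain carbon C1, whereas C13 carries the ring carbon C9. C6 lies between hydrogen-bearing ring carbons, C5 among them, whereas C10 lies between methyl-bearing ring carbons.

Gas-phase electronic energy is meant, measured from the starting minimum. Rotation about the axis demands a barrier of 19.9 kcal/mol for molecule A. Each barrier comes from one starting conformer only. The second minimum of molecule A sits 4.0 kcal/mol above the first. That gap leaves a barrier of 15.9 kcal/mol for the way back of molecule A. C6 and H4 of molecule A trade places: C6 is on the side of O2 in the first minimum, H4 in the second minimum. In the first minimum the dihedral angle O2-C8-N4-H4 of molecule A is about 175°, at the transition state 66°, in the second minimum about 5°. The torsion O2-C8-N4-C6 of molecule A reads -67° at the transition state, against about 10° in the first minimum and about -170° in the second minimum. At the transition state C6 and H4 of molecule A straddle the carbonyl plane and lean toward O2. C8-N4 of molecule A reads 1.44 Å at the saddle point, against 1.36 Å in the first minimum and 1.37 Å in the second minimum. The substituents on N4 are C8, C6 and H4. At the saddle point the total of the bond angles around N4 of molecule A comes to about 340°; it is 359° in the first minimum and 360° in the second minimum. C8-O2 of molecule A is 1.21 Å in the first minimum, 1.20 Å at the saddle and 1.21 Å in the second minimum; C8-C1 of molecule A goes from 1.52 Å in the first minimum to 1.52 Å at the transition state and to 1.53 Å in the second minimum. The chain H4-N4-C8-C1-O3 ties the amide hydrogen to the ether oxygen. H4···O3 of molecule A reads 3.3 Å in the transition structure, against 2.2 Å in the first minimum and 3.8 Å in the second minimum. N4-C6 links the amide to the pyrimidine ring. N4-C6 of molecule A turns as well on the way. The tilt about N4-C6, counted from flat, of molecule A goes from about 25° in the first minimum to about 25° in the transition state and to about 60° in the second minimum. OrbMol v2 approximates ωB97M-V in def2-TZVPD.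

The same motion in the second compound runs about C13-N14, with O12 as the carbonyl reference. C10 and H14 of molecule B trade places: C10 is on the side of O12 in the first minimum, H14 in the second minimum. The end minus the start of molecule B comes to 0.0 kcal/mol, and the two count as level. The path passes a saddle point 13.9 kcal/mol above the start for molecule B. C13-N14 of molecule B is 1.37 Å in the first minimum, 1.45 Å at the transition state and 1.38 Å in the second minimum. C13-C9 ties the carbonyl carbon to the fused benzene ring. The group joined through C13-C9 of molecule B turns as well. Each molecule has a single located saddle point here, and others may exist. Set side by side, the saddle points of the pair give the final comparison. From molecule B to molecule A the barrier goes up by 6.0 kcal/mol. Beyond the amide, the bromine-bearing ketone of the first compound stands against the cyclopropyl lactam of the second. These molecules differ in more than the groups beside the axis.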